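Read from the drawing `C[C:3]1(C)[S:5][CH:7]=[CH:4][CH:8]=[C:2]1c1cccc(C#N)c1>>C[C:3](C)=[C:2](c1cccc(C#N)c1)/[CH:8]=[CH:4]\[CH:7]=[S:5]`, the reactant is a six-membered ring of five carbons and one sulfur, S5. Two methyl groups sit on C3, the saturated ring carbon, which is bonded to S5 and to C2. Next to it, C2 bears a phenyl ring with a cyano group in the meta position. The other ring neighbour of S5 is C7, and C7, C4 and C8 each bear one hydrogen. The ring holds two double bonds as drawn, C4-C7 and C2-C8.

As drawn, from left to right, this step is a six-electron ring opening of a 2H-thiopyran, in which the bond from sulfur to the saturated ring carbon breaks, to an open-chain thiocarbonyl compound with a cis middle double bond.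

Which bond is lost? S5-C3 breaks, and the ring is open at that point, with S5 at one end of a chain and C3 at the other.

What becomes of the two double bonds of the ring? C4-C7 drops to a single bond, and C2-C8 drops to a single bond.

What is new in the product, `C[C:3](C)=[C:2](/[CH:8]=[CH:4]\[CH:7]=[S:5])c1cccc(C#N)c1`? S5-C7 rises to a double bond, C3-C2 rises to a double bond, and C8-C4 rises to a double bond, the cis one in the middle of the chain. S5 now bears C7 alone, and C7 is the carbon of a thiocarbonyl group with one hydrogen. C3 is now a chain-end carbon with two methyl groups and a double bond to C2.

One level throughout, B3LYP-D3(BJ)/def2-SVP, gas phase, geometries and harmonic frequencies included; in this class one molecule passes through the saddle point; each barrier is taken from the reactant at its lowest located minimum.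

To the electronic barrier is added the change in zero-point energy, the energy that a molecule's vibrations keep even at absolute zero.

-1.3 kcal/mol: that is the correction of this step, whose barrier is 22.8 kcal/mol in electronic energy and 21.5 kcal/mol with zero-point energy.

The class is counted over 53 steps: their median correction is -1.4 kcal/mol, and four in five of them fall between -1.5 kcal/mol and -1.2 kcal/mol; the step told here lies inside that range.

A margin of 0.2 kcal/mol around the electronic barrier less 1.4 kcal/mol took in at least four in five of these steps: keep it for a further step.

For this step the median correction gives 21.4 kcal/mol, the computed barrier 21.5 kcal/mol: a gap of 0.1 kcal/mol, inside the margin. On the same geometries the more reliable ωB97M-V/def2-TZVP gives this step an electronic barrier of 30.8 kcal/mol.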